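`C[Si](C)(C)C[N+:4]([C-:5](C)[CH:9]=[CH2:6])=[CH2:3]`

Both reactions start from the same kind of open chain and close the same kind of ring. N4 bears a positive formal charge and C5, next to it, a negative one. C5 also holds a methyl group and a vinyl arm, C9 and C6, and N4 is double-bonded to the methylene end C3. The reaction with the (trimethylsilyl)methyl group on nitrogen is drawn as `C[Si](C)(C)C[N+:4]([C-:5](C)[CH:9]=[CH2:6])=[CH2:3]>>C[Si](C)(C)C[N:4]1[C:5](C)=[CH:9][CH2:6][CH2:3]1`, and the one with the 4-fluorophenyl group as `C[C-:5]([CH:9]=[CH2:6])[N+:4](c1ccc(F)cc1)=[CH2:3]>>C[C:5]1=[CH:9][CH2:6][CH2:3][N:4]1c1ccc(F)cc1`.

Reading across the arrow, C3-C6 forms in both. N4-C3 drops to a single bond, C9-C6 drops to a single bond, and C5-C9 rises to a double bond. Each product is a five-membered ring that carries no formal charge.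

What differs, and where does it sit? The one change is the group on N4. The (trimethylsilyl)methyl group reaches N4 through a methylene carbon that carries the silicon, and the 4-fluorophenyl group reaches N4 through a ring carbon, with the fluorine para to it. N4 gains and loses no neighbour in the step, and it is bonded to C3, an end of the new bond. The group therefore stands on an atom next to one that gains a bond, and its own atoms lie outside the drawn changes.

Does this change of group alter the barrier, and in which direction? The setting, unless another is named: electronic energy, ωB97M-V/def2-TZVP//B3LYP-D3(BJ)/def2-SVP, the gas phase, with a barrier measured from the reactant at its lowest located minimum. In the calculation, from the (trimethylsilyl)methyl member to the 4-fluorophenyl member the barrier in electronic energy above the reactant at its lowest located minimum at ωB97M-V/def2-TZVP//B3LYP-D3(BJ)/def2-SVP in the gas phase goes down by 1.7 kcal/mol, from 11.3 kcal/mol to 9.6 kcal/mol.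

What do the two transition states show? Bond orders are Wiberg bond orders in the IAO basis, at B3LYP-D3(BJ)/def2-SVP. The bond to ask about is C3-C6, with its end C3 bonded to the nitrogen that carries the group. How far has it come in each member? The share of its change in bond order that C3-C6 has made at the transition state of the (trimethylsilyl)methyl member, 30%, and that at the transition state of the 4-fluorophenyl member, 27%, are about the same.

Where does each transition state stand on its path, between the open chain and the ring? The transition state is early in both members.

Where does each step end, once the ring is closed? For the two products, the reaction energy in electronic energy between the reactant and the product, each at its lowest located minimum at ωB97M-V/def2-TZVP//B3LYP-D3(BJ)/def2-SVP in the gas phase for the (trimethylsilyl)methyl member, -43.5 kcal/mol, is higher than that for the 4-fluorophenyl member, -46.6 kcal/mol.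

What do the barriers look like at the level of the geometries themselves? The barrier in electronic energy above the reactant at its lowest located minimum at B3LYP-D3(BJ)/def2-SVP in the gas phase for the 4-fluorophenyl member, 11.1 kcal/mol, is lower than that for the (trimethylsilyl)methyl member, 12.9 kcal/mol.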